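The bonds change in a ring of five atoms, and the reaction as drawn supplies them: `COC(=O)[C:2]#[N+:8][N-:7]C.C[CH:9]=[S:5]>>COC(=O)[C:2]1=[N:8][N:7](C)[C@@H:9](C)[S:5]1`. As drawn, from left to right, this step is a 1,3-dipolar cycloaddition of a nitrile imine to a thiocarbonyl group. Partner A is `C[N-:7][N+:8]#[C:2]C(=O)OC`, which bears C2, N7 and N8, and partner B is `C[CH:9]=[S:5]`, which bears S5 and C9.

The ring is made up of C2, N8 and N7 from partner A and of S5 and C9 from partner B. Two bonds form, C2-S5 and N7-C9, and these close the ring. In the drawing, C2-N8 drops to a double bond and S5-C9 drops to a single bond. The ester group stands on C2, and a methyl group stands on N7. C9 bears a methyl group and a hydrogen, while S5 carries no substituent. N8 has the formal plus charge and N7 the formal minus charge.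

Several questions are open at this stage. Which of the two new bonds has come further at the saddle point, and how far along the path does that point lie? Which partner gives electrons? What does it cost to bend each partner into shape?

The optimised saddle point, with a single imaginary frequency of 120i cm-1, shows lengths of 2.66 Å for C2-S5 and 2.56 Å for N7-C9 at the transition state. The finished bonds stand at C2-S5 at 1.79 Å at the product end of the path and N7-C9 at 1.48 Å. Do both bonds take part in the motion across the saddle? Of the stretching of the two forming bonds in the imaginary mode, C2-S5 makes up 51%.

How far has each bond come? By bond order is meant the Wiberg bond order in the IAO basis, by charge the IAO charge, at B3LYP-D3(BJ)/def2-SVP. The saddle point has a bond order of 0.16 for C2-S5 at the transition state and a bond order of 0.15 for N7-C9. C2-S5 stands at 15% of its change in bond order, and N7-C9 stands at 13% of its change in bond order. At the transition state, C2-S5 and N7-C9 are about equally far along. The two forming bonds have made 14% of their change in bond order on average at the transition state, and the saddle point is early. Among the bonds already present in the partners, the same structure has a bond order of 2.09 for C2-N8 at the transition state, a bond order of 1.76 for S5-C9 and a bond order of 1.52 for N7-N8.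

On the question of who gives electrons, the frontier orbitals offer one measure: the gap from the HOMO of partner B to the LUMO of partner A at B3LYP-D3(BJ)/def2-SVP, 4.8 eV, is larger than the gap from the HOMO of partner A to the LUMO of partner B at B3LYP-D3(BJ)/def2-SVP, 4.4 eV. The atoms of the new N7-C9 bond offer another. C9 carries a charge of -0.15 e on C9 at the reactant end of the path and a charge of -0.19 e on C9 at the transition state. N7 carries a charge of -0.24 e on N7 at the reactant end of the path and a charge of -0.20 e on N7 at the transition state.

The remaining questions concern energies, and unless something else is named, an energy here is an electronic energy with zero-point energy at ωB97M-V/def2-TZVP on geometries from B3LYP-D3(BJ)/def2-SVP in the gas phase, and a barrier is counted from the separated molecules. For the bending of the partners, the electronic distortion energy of partner B at B3LYP-D3(BJ)/def2-SVP in the gas phase, 1.0 kcal/mol, is smaller than that of partner A, 4.3 kcal/mol. Once they are bent, the calculation finds an electronic interaction energy of -10.7 kcal/mol between the two distorted partners at the transition state at B3LYP-D3(BJ)/def2-SVP in the gas phase.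

How high is the barrier? The calculation gives a barrier of -1.0 kcal/mol in electronic energy with zero-point energy above the separated molecules at ωB97M-V/def2-TZVP//B3LYP-D3(BJ)/def2-SVP in the gas phase. Beside it stands a barrier of 2.6 kcal/mol in electronic energy with zero-point energy above the complex of the two partners at ωB97M-V/def2-TZVP//B3LYP-D3(BJ)/def2-SVP in the gas phase. The minus sign means that the saddle point lies below the separated molecules, which first bind to a complex 3.6 kcal/mol below them.

Where does the step end? It ends at the ring `COC(=O)C1=NN(C)[C@@H](C)S1`, with a reaction energy in electronic energy with zero-point energy between the separate, relaxed molecules of the two sides at ωB97M-V/def2-TZVP//B3LYP-D3(BJ)/def2-SVP in the gas phase that comes to -65.2 kcal/mol.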